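`c1ccc([N+:1](=[CH2:3])[O-:7])cc1.CO[C:5]#[C:2]C`

You asked: when the group on C5 is swapped, what changes along with the barrier of this ring closure?

Start with that one position. C5 is an alkyne carbon, and four groups are tried on it: methoxy, methylthio, methoxymethyl and ethyl. Here is the methoxy member as drawn, with the reacting atoms labelled: `c1ccc([N+:1](=[CH2:3])[O-:7])cc1.CO[C:5]#[C:2]C>>CO[C:5]1=[C:2](C)[O:7][N:1](c2ccccc2)[CH2:3]1`.

Look first at what all four share. The partner `[CH2:3]=[N+:1]([O-:7])c1ccccc1` is the same molecule in every member, and the other alkyne carbon, C2, carries a methyl group each time. Now read the bonds off the drawing. Two bonds form, C3-C5 and O7-C2, and no bond breaks as drawn. C3-N1 drops to a single bond, and C5-C2, drawn triple in the alkyne, is drawn double in the product. At the transition state the reacting atoms form a ring of five atoms, in all four members alike.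

Here are the four alkynes, in the order of the names above: `C[C:2]#[C:5]OC`, `C[C:2]#[C:5]SC`, `C[C:2]#[C:5]COC` and `C[C:2]#[C:5]CC`. Where does the difference sit? Directly on a reacting atom. C5 is the carbon that takes up the new bond to C3. Sort the groups by the atom that touches C5, and two pairs appear. In the methoxy member that atom is an oxygen and in the methylthio member a sulfur, while the methoxymethyl and ethyl members both attach through a methylene carbon. The methoxymethyl group also contains an oxygen, separated from C5 by that methylene carbon.

Do those pairs show up in the barriers? We need an energy convention before we can answer: the setting, unless another is named: electronic energy, ωB97M-V/def2-TZVP//B3LYP-D3(BJ)/def2-SVP, the gas phase, with a barrier measured from the separated molecules. The four climbs stand in rising order of the barrier in electronic energy above the separated molecules at ωB97M-V/def2-TZVP//B3LYP-D3(BJ)/def2-SVP in the gas phase: the methylthio member, 8.3 kcal/mol; the methoxymethyl member, 9.6 kcal/mol, and the methoxy member, 10.4 kcal/mol, about the same; the ethyl member, 11.6 kcal/mol. Across the series the calculation finds a range of 3.3 kcal/mol between the lowest and the highest value of the barrier in electronic energy above the separated molecules at ωB97M-V/def2-TZVP//B3LYP-D3(BJ)/def2-SVP in the gas phase in the series.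

Now let us take other quantities one at a time, and you can set each beside that barrier order yourself. What about the energy of the whole reaction? The four reaction energies stand in rising order of the reaction energy in electronic energy between the separate, relaxed molecules of the two sides at ωB97M-V/def2-TZVP//B3LYP-D3(BJ)/def2-SVP in the gas phase: the methoxy member, -58.0 kcal/mol; the methoxymethyl member, -55.7 kcal/mol, and the methylthio member, -55.3 kcal/mol, about the same; the ethyl member, -52.8 kcal/mol.

Next comes a piece of geometry. How far apart are O7 and C2 at the transition state? The computed distances run in rising order of the length of O7-C2 at the transition state: the methylthio member, 2.18 Å; the methoxymethyl member, 2.22 Å, and the ethyl member, 2.24 Å, about the same; the methoxy member, 2.36 Å.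

For the questions on bonds and charges, one convention is needed: by bond order is meant the Wiberg bond order in the IAO basis, by charge the IAO charge, at B3LYP-D3(BJ)/def2-SVP. How far have the two new bonds come? The transition state is early in all four members. For the pair with oxygen or sulfur on C5, on average the two forming bonds stand at 26% of their change in bond order at the transition state of the methoxy member, and on average the two forming bonds stand at 28% of their change in bond order at the transition state of the methylthio member. For the pair with a methylene carbon on C5, on average the two forming bonds stand at 28% of their change in bond order at the transition state of the methoxymethyl member, and on average the two forming bonds stand at 29% of their change in bond order at the transition state of the ethyl member.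

How evenly do those two bonds change? In the pair with oxygen or sulfur on C5 we meet a synchronicity of 0.80 at the transition state of the methoxy member and a synchronicity of 0.90 at the transition state of the methylthio member. The pair with a methylene carbon shows a synchronicity of 0.86 at the transition state of the methoxymethyl member and a synchronicity of 0.84 at the transition state of the ethyl member.

Last, the charges on the two alkyne carbons. At C2, the carbon with the methyl group, the values run in rising order of the charge on C2 at the transition state: the methoxy member, -0.08 e; the methylthio member, 0.00 e, and the ethyl member, 0.01 e, and the methoxymethyl member, 0.02 e, about the same. At C5, which bears the varied group, the oxygen and sulfur pair shows a charge of 0.08 e on C5 at the transition state of the methoxy member and a charge of -0.27 e on C5 at the transition state of the methylthio member. The methylene pair, at the same atom, shows a charge of -0.12 e on C5 at the transition state of the methoxymethyl member and a charge of -0.10 e on C5 at the transition state of the ethyl member.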